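`CO/[CH:3]=[CH:8]/[CH:4]=[CH2:6].C[C:7](C1CC1)=[S:2]`

Both reactions start from the diene `CO/[CH:3]=[CH:8]/[CH:4]=[CH2:6]`, with its methoxy group on C3 and its methylene end at C6. Both partners carry a methyl group on C7, and in both C7 is double-bonded to S2. The cyclopropyl member is drawn as `CO/[CH:3]=[CH:8]/[CH:4]=[CH2:6].C[C:7](C1CC1)=[S:2]>>CO[C@@H:3]1[CH:8]=[CH:4][CH2:6][C@@:7](C)(C2CC2)[S:2]1`. Two bonds form, C6-C7 and C3-S2, and they close a six-membered ring of S2, C3, C8, C4, C6 and C7. C4-C8 rises to a double bond, while C7-S2, C3-C8 and C4-C6 drop to single bonds.

One thing changes: the second group on C7. In one partner it is cyclopropyl, `C[C:7](=[S:2])C1CC1`; in the other it is phenyl, `C[C:7](=[S:2])c1ccccc1`. C7 is itself a reacting atom, gaining a bond to C6 and losing its double bond to S2. The varied group is thus attached directly to an atom that gains a bond. What does this exchange do to the barrier? What do the two transition states look like? How far has each new bond come, how evenly do the two change, and where does the step end?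

Energies are given in electronic energy at ωB97M-V/def2-TZVP//B3LYP-D3(BJ)/def2-SVP in the gas phase and a barrier is counted from the separated molecules, unless something else is named. In the calculation, from the cyclopropyl member to the phenyl member the barrier in electronic energy above the separated molecules at ωB97M-V/def2-TZVP//B3LYP-D3(BJ)/def2-SVP in the gas phase goes down by 1.3 kcal/mol, from 13.5 kcal/mol to 12.2 kcal/mol.

Now the two transition states. In each, the reacting atoms form a ring of six atoms, and each is exo, the reference group being cyclopropyl in one member and phenyl in the other. Along the path, the transition state is early in both members.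

For the progress of the bonds, by bond order is meant the Wiberg bond order in the IAO basis, at B3LYP-D3(BJ)/def2-SVP. The varied group stands on C7. The bond to ask about next is C6-C7, and then C3-S2. How much of its change in bond order has each made in the two members? The two members are about the same in the mean share of their change in bond order that the two forming bonds have made, the share of its change in bond order that C6-C7 has made and the share of its change in bond order that C3-S2 has made, all at the transition state. Inside the cyclopropyl member, at the transition state of the cyclopropyl member, C3-S2 is less advanced than C6-C7.

How evenly do the two new bonds change? The synchronicity at the transition state of the cyclopropyl member, 0.77, is smaller than that at the transition state of the phenyl member, 0.85.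

The step ends at the ring, `CO[C@@H]1C=CC[C@@](C)(C2CC2)S1` for cyclopropyl and `CO[C@H]1C=CC[C@](C)(c2ccccc2)S1` for phenyl. For these two endpoints, the reaction energy in electronic energy between the separate, relaxed molecules of the two sides at ωB97M-V/def2-TZVP//B3LYP-D3(BJ)/def2-SVP in the gas phase for the phenyl member, -33.6 kcal/mol, is lower than that for the cyclopropyl member, -32.1 kcal/mol.

A final look goes to the barrier at the geometry's own level: the barrier in electronic energy above the separated molecules at B3LYP-D3(BJ)/def2-SVP in the gas phase for the cyclopropyl member, 7.1 kcal/mol, is higher than that for the phenyl member, 6.0 kcal/mol.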